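`[CH:8]#[N+:7][S-:5].C[C:6](C)=[CH:1]C=O>>C[C:6]1(C)[CH:8]=[N:7][S:5][C@@H:1]1C=O`

`N#CC[C:8]#[N+:7][S-:5].C[C:6](C)=[CH:1]C=O>>C[C:6]1(C)[C:8](CC#N)=[N:7][S:5][C@H:1]1C=O`

The two reactions drawn here belong to one class: read from left to right, each is a 1,3-dipolar cycloaddition of a nitrile sulfide to an alkene.

The single change between the two structures: the group on C8 of the nitrile sulfide, hydrogen in the hydrogen member and cyanomethyl in the cyanomethyl member. C8 is itself a reacting atom, one that gains a bond, and the changed group sits directly on it. Cyanomethyl here is a methylene carbon bonded to C8 and carrying a cyano group. In each member the nitrile sulfide is the chain C8, N7, S5: C8 is triple-bonded to N7, N7 has a positive formal charge and S5 a negative one. The alkene partner is the same in both members: C6 carries two methyl groups and is double-bonded to C1, and C1 carries an aldehyde group. In both members two bonds form, C8-C6 and S5-C1, and no bond is drawn as breaking. C6-C1 drops to a single bond. C8-N7, triple in the reactant, is drawn double in the product. Each product is a five-membered ring of C6, C8, N7, S5 and C1, with a stereocentre at C1. C6 keeps its two methyl groups, C1 its aldehyde group, and C8 its hydrogen or cyanomethyl group.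

The two barriers have one kind of zero: the separated molecules; the kind of energy and the level stay the same throughout: electronic energy, at B3LYP-D3(BJ)/def2-SVP; the geometries come from the gas phase for both media; a gap is called only where it is larger than 1.0 kcal/mol.

In the gas phase the barrier is 4.2 kcal/mol for the hydrogen member and 2.6 kcal/mol for the cyanomethyl member: the two lie 1.6 kcal/mol apart, and the cyanomethyl member has the lower barrier.

In a conductor-like polarizable continuum model of acetonitrile the calculation gives 6.4 kcal/mol for the hydrogen member and 6.8 kcal/mol for the cyanomethyl member: 0.4 kcal/mol apart, and so too close to call.

Set against the gas phase, the conductor-like model of acetonitrile moves the hydrogen member's barrier by +2.2 kcal/mol and the cyanomethyl member's by +4.2 kcal/mol; with its sign, as the cyanomethyl member's barrier less the hydrogen member's, the gap reads -1.6 kcal/mol and then +0.4 kcal/mol: a move of 2.0 kcal/mol.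

Across 522 counted pairs of 364 reactions in this class, the median size of a barrier's move is 2.9 kcal/mol, that of a gap's move 0.6 kcal/mol; 1.2 kcal/mol or less holds for eight of ten gaps; the order that is called in the gas phase, in 284 pairs, stands in the conductor-like model of acetonitrile in 235, is turned round in 1 and is too close to call in 48; this pair is one of those counted.

Should a further pair of this class come up, the estimate of the gap in the conductor-like model of acetonitrile is the gap in the gas phase, to within 1.2 kcal/mol in eight cases of ten; the barriers themselves move at least twice as far: 2.9 kcal/mol in the median against 0.6 kcal/mol; these numbers are on the change of medium alone, not on how true the continuum model is.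

This pair's gap moves by 2.0 kcal/mol, beyond the 1.2 kcal/mol that eight of ten keep; the cyanomethyl member has the lower barrier in the gas phase; in the conductor-like model of acetonitrile the two are too close to call.

How often such an estimate holds was counted on some computed cases of the class; for further cases it may hold less often.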